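As drawn, `N[C-:3](N)[NH+:7]=[CH2:4].N[CH2:6]N>>N[C:3](N)([NH:7][CH3:4])[CH:6](N)N` puts two amino groups on C3, the carbon with the formal negative charge, and joins that carbon to N7, which bears the formal positive charge and a double bond to the methylene end C4. The other reactant, `N[CH2:6]N`, has two amino groups on its one carbon, C6, and that carbon also carries H6.

Which bonds have to change? In the product `[CH3:4][NH:7][C:3](N)(N)[CH:6](N)N`, C6 is attached to C3, and the former H6 sits on C4, now a methyl group on N7. So C3-C6 forms, C4-H6 forms and C6-H6 breaks, all in the same step. C3 ends up with three nitrogen atoms and C6 as its neighbours, and C6 keeps its two amino groups.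

On which geometries do the energies stand? The saddle point of this step and the minima on both sides were optimised at B3LYP-D3(BJ)/def2-SVP. Every other level named below is a single point on those geometries. The level is B3LYP-D3(BJ)/def2-SVP in the gas phase and the energies are given in electronic energy, unless something else is named; a barrier is counted from the separated molecules.

Two other levels are open to question here, and each asks how the barrier differs from the one at the geometry's own level. Which way does the shift go for B3LYP/def2-SVP, and by how much?

Set against B3LYP-D3(BJ)/def2-SVP, B3LYP/def2-SVP//B3LYP-D3(BJ)/def2-SVP raises the barrier, counted from the separated molecules, by 6.5 kcal/mol, both in electronic energy in the gas phase.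

Which way does it go for ωB97M-V/def2-TZVP, which has another functional and another basis set?

Set against B3LYP-D3(BJ)/def2-SVP, ωB97M-V/def2-TZVP//B3LYP-D3(BJ)/def2-SVP raises the barrier, counted from the separated molecules, by 5.4 kcal/mol, both in electronic energy in the gas phase.

That leaves the barriers themselves. How high does the saddle point stand above the two separated reactants at each of the three levels?

With the saddle point and the minima on both sides kept as optimised at B3LYP-D3(BJ)/def2-SVP, the barrier in electronic energy above the separated molecules in the gas phase comes to 11.7 kcal/mol at B3LYP-D3(BJ)/def2-SVP, 18.2 kcal/mol at B3LYP/def2-SVP and 17.1 kcal/mol at ωB97M-V/def2-TZVP.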